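`O=[C:6]=[C:2](c1ccco1)/[CH:3]=[CH:1]\[CH:7]=[CH2:4]`

I need one new bond, C6-C4, and no bond breaks outright in `O=[C:6]=[C:2](c1ccco1)/[CH:3]=[CH:1]\[CH:7]=[CH2:4]>>O=[C:6]1[CH2:4][CH:7]=[CH:1][CH:3]=[C:2]1c1ccco1`. C6 is the ketene carbon that carries the oxygen. C4 is the methylene end of the chain. C2 sits next to C6 and carries the five-membered ring. C3, C1 and C7 link C2 to C4 along the chain, each with one hydrogen. The product holds a six-membered carbon ring. I trace it: C6, C2, C3, C1, C7, C4, and back to C6. The oxygen on C6 stays outside that ring, and so does the five-membered ring on C2. C4 keeps its two hydrogens, so no hydrogen moves. With C6-C4 made, the other five bonds have to shift. C6-C2 drops to a single bond. C2-C3 rises to a double bond. C3-C1 drops to a single bond. C1-C7 rises to a double bond. C7-C4 drops to a single bond. So every bond of the new ring changes.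

The step drawn here, read from left to right, is a six-electron ring closure of a dienylketene to a cyclohexa-2,4-dienone.

C6, C2, C3, C1, C7 and C4 are the atoms I follow. Three things stay open: how high the barrier is, where it sits, and how the bonds share the work. I settle the terms now. Barriers are counted from the minimum at the reactant end of the path; unless something else is named they are given in electronic energy, in the gas phase, at B3LYP-D3(BJ)/def2-SVP. The bond orders are of Wiberg's kind, in the IAO basis and the charges are IAO charges.

I turn to the pair that must join, C6 and C4. At 24% of the stretch of the path in which the bonds change the electronic energy at B3LYP-D3(BJ)/def2-SVP in the gas phase is 5.0 kcal/mol above the minimum at the reactant end of the path, with C6-C4 at 2.46 Å (bond order 0.12).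

Where does the transition state lie? The transition state comes at 40% of the stretch of the path in which the bonds change. Judged by how far the bond changes have come, the transition state is early.

How high is it? The calculation gives a 6.2 kcal/mol barrier in electronic energy above the minimum at the reactant end of the path at B3LYP-D3(BJ)/def2-SVP in the gas phase. Beside it stands a 9.5 kcal/mol barrier in electronic energy above the minimum at the reactant end of the path at ωB97M-V/def2-TZVP//B3LYP-D3(BJ)/def2-SVP in the gas phase.

Do the bonds change in one sweep or in several? Along the path the bonds change in one stage.

Where does C6-C4 reach half of its change? C6-C4 reaches half of its change at 57% of the stretch of the path in which the bonds change.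

I go on with C6-C4. At 95% of the stretch of the path in which the bonds change the electronic energy at B3LYP-D3(BJ)/def2-SVP in the gas phase is 21.2 kcal/mol below the minimum at the reactant end of the path, with C6-C4 at 1.65 Å (bond order 0.90). At 95% of that stretch the path is not yet at its end: the energy there lies 9.6 kcal/mol above the minimum at the product end of the path. The step as a whole carries a reaction energy of -30.8 kcal/mol in electronic energy between the minima at the two ends of the path at B3LYP-D3(BJ)/def2-SVP in the gas phase.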